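`FC(F)(F)C(F)(F)[CH:8]=[CH2:10].N#Cc1cccc([C:4](=[O:3])[O:2][OH:5])c1`

On the alkene, C8 carries a pentafluoroethyl group and one hydrogen, and C10 is a methylene end. In the peracid, O5 bears H5 and is bonded to O2; O2 is bonded to the carbonyl carbon C4, whose carbonyl oxygen is O3. C4 stands on a benzene ring, with a cyano group meta to it. The step as drawn is `FC(F)(F)C(F)(F)[CH:8]=[CH2:10].N#Cc1cccc([C:4](=[O:3])[O:2][OH:5])c1>>FC(F)(F)C(F)(F)[C@H:8]1[CH2:10][O:5]1.N#Cc1cccc([C:4]([OH:3])=[O:2])c1`. As drawn, from left to right, this step is an epoxidation of an alkene by a peracid (the Prilezhaev reaction). The drawing fixes the bookkeeping: C10-O5, C8-O5 and H5-O3 form, while O5-H5 and O5-O2 break. C10-C8 drops to a single bond, C4-O3 drops to a single bond, and O2-C4 rises to a double bond.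

The saddle point and the minima on both sides were optimised at B3LYP-D3(BJ)/def2-SVP in the gas phase; every other level is a single point on those geometries. How high does the saddle point stand above the separated molecules at the geometry's own level? What does each of the other levels give on the same structures?

Unless something else is named, an energy here is an electronic energy at B3LYP-D3(BJ)/def2-SVP in the gas phase, and a barrier is counted from the separated molecules. The geometry's own level gives a barrier in electronic energy above the separated molecules at B3LYP-D3(BJ)/def2-SVP in the gas phase that comes to 15.7 kcal/mol. One single point yields a barrier in electronic energy above the separated molecules at B3LYP/6-31G(d)//B3LYP-D3(BJ)/def2-SVP in the gas phase that comes to 18.2 kcal/mol. The next returns a barrier in electronic energy above the separated molecules at B3LYP/def2-SVP//B3LYP-D3(BJ)/def2-SVP in the gas phase that comes to 20.5 kcal/mol. Another single point brings a barrier in electronic energy above the separated molecules at M06-2X/6-311+G(d,p)//B3LYP-D3(BJ)/def2-SVP in the gas phase that comes to 30.5 kcal/mol. Then comes a barrier in electronic energy above the separated molecules at M06-2X/def2-TZVP//B3LYP-D3(BJ)/def2-SVP in the gas phase that comes to 32.4 kcal/mol. The last single point gives a barrier in electronic energy above the separated molecules at ωB97X-D/def2-TZVP//B3LYP-D3(BJ)/def2-SVP in the gas phase that comes to 28.5 kcal/mol.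

What energy separates the two sides of the step? The geometry's own level gives a reaction energy of -48.0 kcal/mol in electronic energy between the separate, relaxed molecules of the two sides at B3LYP-D3(BJ)/def2-SVP in the gas phase. The first single point yields a reaction energy of -46.5 kcal/mol in electronic energy between the separate, relaxed molecules of the two sides at B3LYP/6-31G(d)//B3LYP-D3(BJ)/def2-SVP in the gas phase. The second returns a reaction energy of -48.1 kcal/mol in electronic energy between the separate, relaxed molecules of the two sides at B3LYP/def2-SVP//B3LYP-D3(BJ)/def2-SVP in the gas phase. The third brings a reaction energy of -53.9 kcal/mol in electronic energy between the separate, relaxed molecules of the two sides at M06-2X/6-311+G(d,p)//B3LYP-D3(BJ)/def2-SVP in the gas phase. The fourth gives a reaction energy of -52.7 kcal/mol in electronic energy between the separate, relaxed molecules of the two sides at M06-2X/def2-TZVP//B3LYP-D3(BJ)/def2-SVP in the gas phase. The fifth yields a reaction energy of -50.3 kcal/mol in electronic energy between the separate, relaxed molecules of the two sides at ωB97X-D/def2-TZVP//B3LYP-D3(BJ)/def2-SVP in the gas phase.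

Now the barrier shifts, each set against the geometry's own level. For the first single point, going from B3LYP-D3(BJ)/def2-SVP to B3LYP/6-31G(d)//B3LYP-D3(BJ)/def2-SVP, in electronic energy in the gas phase, raises the barrier, counted from the separated molecules, by 2.5 kcal/mol. As for the dispersion term, at B3LYP-D3(BJ)/def2-SVP, in electronic energy, the D3(BJ) dispersion term lowers the barrier, counted from the separated molecules, by 4.8 kcal/mol. For the next pair of levels, going from B3LYP-D3(BJ)/def2-SVP to M06-2X/6-311+G(d,p)//B3LYP-D3(BJ)/def2-SVP, in electronic energy in the gas phase, raises the barrier, counted from the separated molecules, by 14.8 kcal/mol. Then, going from B3LYP-D3(BJ)/def2-SVP to M06-2X/def2-TZVP//B3LYP-D3(BJ)/def2-SVP, in electronic energy in the gas phase, raises the barrier, counted from the separated molecules, by 16.7 kcal/mol. Finally, going from B3LYP-D3(BJ)/def2-SVP to ωB97X-D/def2-TZVP//B3LYP-D3(BJ)/def2-SVP, in electronic energy in the gas phase, raises the barrier, counted from the separated molecules, by 12.8 kcal/mol.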